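Bonds to make and break in `C[C:1](=O)[O:6]/[CH:3]=[N:2]/c1ccccc1>>C[C:1](=O)[N:2](c1ccccc1)[CH:3]=[O:6]`: N2-C1 forms, O6-C1 breaks. The step drawn here, read from left to right, is a Mumm rearrangement.

Left side, for my own reference: an open-chain isoimide with no formal charges. C1 is an acetyl carbonyl carbon, bonded to its methyl group, its carbonyl oxygen and O6. O6 is the bridge from C1 to C3. C3 bears one hydrogen and a double bond to N2, and N2 bears the phenyl ring. Right side: an imide, also uncharged. N2 now has three single bonds, to C1, to C3 and to the phenyl ring, and both of the carbons on that nitrogen are carbonyl carbons. C3 has become a formyl carbon, with its hydrogen and with O6 as its carbonyl oxygen. Note what happens at O6: it starts with two single bonds to two carbons and ends with one carbon partner. The acetyl carbon C1 passes from O6 to N2, and both of those atoms are bonded to C3 on either side of the arrow. In the same step, C3-O6 rises to a double bond and C3-N2 drops to a single bond.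

Reaction energies are differences between the reactant and the product, each at its lowest located minimum; all energies are electronic energies in the gas phase; the geometries come from B3LYP-D3(BJ)/def2-SVP and stay the same at both levels. This step's reaction energy is -17.5 kcal/mol at B3LYP-D3(BJ)/def2-SVP and -16.2 kcal/mol at B3LYP-D3(BJ)/def2-TZVP: a shift of +1.3 kcal/mol. In this class, with 147 steps counted, the median shift is +2.1 kcal/mol, with eight of ten between +1.2 kcal/mol and +2.8 kcal/mol; among those counted, this step lies inside that span. As to a further step of the class, the class's rule gives its reaction energy at B3LYP-D3(BJ)/def2-TZVP as the one at B3LYP-D3(BJ)/def2-SVP plus 2.1 kcal/mol, allowing 0.9 kcal/mol, that span's farthest reach from its median; it is the shift's spread that the margin measures: how near either level comes to the true value is another matter. Applied to this step, the rule turns -17.5 kcal/mol into -15.4 kcal/mol (plus 2.1 kcal/mol); the calculation at B3LYP-D3(BJ)/def2-TZVP has -16.2 kcal/mol; 0.8 kcal/mol apart, inside the margin.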